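Which barrier does the step `C=[C:6]=[CH2:8].C[N:9](O)[C:1]#N>>C=[C:6]([CH2:8][C:1]#N)[N:9](C)O` carry, and what is to be allowed for on a next step of its class? A class here gathers steps in which the same bonds change; in this step a carbon-carbon bond forms, a carbon-nitrogen bond forms, a carbon-nitrogen bond breaks and a carbon-carbon double bond becomes a single bond; its fellow members are steps that start from two molecules, from a public data set, recomputed here. The class takes in which changing bonds share an atom and leaves out all else in a structure; in size the members go up to 10 non-hydrogen atoms. C6 is the central carbon of the allene `C=[C:6]=[CH2:8]`: it bears no hydrogen and has a double bond to each of its two neighbours, the methylene end C8 and a second methylene end. C8 bears two hydrogens. The other molecule, `C[N:9](O)[C:1]#N`, is a cyanamide whose nitrogen N9 carries three groups: a methyl group, a hydroxyl group and the cyano group, attached through its carbon C1. C1 bears no hydrogen and has a triple bond to the cyano nitrogen. Each molecule supplies two reacting atoms, C6 and C8 from the allene, N9 and C1 from the cyanamide, and at the saddle point these four atoms form the ring of the reacting atoms. N9-C1 breaks and C8-C1 forms, while N9-C6 forms and C6-C8 drops to a single bond. In the product `C=[C:6]([CH2:8][C:1]#N)[N:9](C)O`, C8 is a methylene group between C6 and the cyano group, N9 bears C6 in place of C1, and C6 is an alkene carbon that bears N9 and C8.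

Gas phase, electronic energies, barriers from the separated molecules; the geometries come from B3LYP-D3(BJ)/def2-SVP. Between M06-2X/def2-TZVP and ωB97M-V/def2-TZVP this step's barrier moves by -0.6 kcal/mol: from 47.9 kcal/mol to 47.3 kcal/mol. That move has a median of -0.9 kcal/mol in its class (217 steps computed alike) and runs from -2.0 kcal/mol to +0.2 kcal/mol in eight of ten: this step lies inside that span. The class's median move, -0.9 kcal/mol, is smaller than the allowance, so it is the allowance that counts; take the barrier at M06-2X/def2-TZVP of a next step computed alike and add the median of its class; the barrier at ωB97M-V/def2-TZVP should lie within 1.1 kcal/mol of that: it held in eight of ten or more of these steps. Left as it stands, this step's 47.9 kcal/mol at M06-2X/def2-TZVP lies 0.6 kcal/mol from its barrier at ωB97M-V/def2-TZVP; the sum with the median, 47.0 kcal/mol, is 0.3 kcal/mol off, within the allowance. This step belongs to the 217 steps counted.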